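We start with the ring in which the bonds change, and to see it we put the whole step on the board: `N#Cc1cccc([N:4]=[N+:9]=[N-:8])c1.N#C/[CH:7]=[CH:6]\C#N>>N#Cc1cccc([N:4]2[N:9]=[N:8][C@@H:6](C#N)[C@H:7]2C#N)c1`. At the saddle point the reacting atoms form a ring of five atoms: N4, N9, N8, C6 and C7. N4 carries the benzene ring with its cyano group, and C6 and C7 each carry a cyano group of their own. As drawn, from left to right, this step is a 1,3-dipolar cycloaddition of an azide to an alkene.

Let us read the drawing. Two bonds form, N4-C7 and N8-C6. C7-C6 drops to a single bond. N4-N9 drops to a single bond. That is what the structures tell us, and now we need the energies.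

Where do our geometries come from? The saddle point and the minima on both sides are optimised at B3LYP-D3(BJ)/def2-SVP, and each other level on our board is a single point on those geometries. So we have three questions. How high is the barrier to this ring? What energy lies between the two sides? And how far do those numbers differ from level to level?

The level is B3LYP-D3(BJ)/def2-SVP in the gas phase, the energies are given in electronic energy and a barrier is counted from the separated molecules, unless something else is named. We begin with a 14.9 kcal/mol barrier in electronic energy above the separated molecules at B3LYP-D3(BJ)/def2-SVP in the gas phase. Beside it we write a reaction energy of -14.5 kcal/mol in electronic energy between the separate, relaxed molecules of the two sides at B3LYP-D3(BJ)/def2-SVP in the gas phase.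

Next come three levels that share a functional and differ in basis set. What do we write for the first of them? The calculation has a 17.2 kcal/mol barrier in electronic energy above the separated molecules at M06-2X/6-31G(d)//B3LYP-D3(BJ)/def2-SVP in the gas phase. For the two sides we note a reaction energy of -21.9 kcal/mol in electronic energy between the separate, relaxed molecules of the two sides at M06-2X/6-31G(d)//B3LYP-D3(BJ)/def2-SVP in the gas phase. From B3LYP-D3(BJ)/def2-SVP to M06-2X/6-31G(d)//B3LYP-D3(BJ)/def2-SVP the barrier, counted from the separated molecules, rises by 2.3 kcal/mol; both barriers are in electronic energy in the gas phase.

What goes on the board for the second basis set? Here the step has an 18.8 kcal/mol barrier in electronic energy above the separated molecules at M06-2X/6-311+G(d,p)//B3LYP-D3(BJ)/def2-SVP in the gas phase. The two sides come with a reaction energy of -19.0 kcal/mol in electronic energy between the separate, relaxed molecules of the two sides at M06-2X/6-311+G(d,p)//B3LYP-D3(BJ)/def2-SVP in the gas phase. From B3LYP-D3(BJ)/def2-SVP to M06-2X/6-311+G(d,p)//B3LYP-D3(BJ)/def2-SVP the barrier, counted from the separated molecules, rises by 3.9 kcal/mol; both barriers are in electronic energy in the gas phase.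

And the third basis set? We now write a 22.3 kcal/mol barrier in electronic energy above the separated molecules at M06-2X/def2-TZVP//B3LYP-D3(BJ)/def2-SVP in the gas phase. Next to that stands a reaction energy of -15.5 kcal/mol in electronic energy between the separate, relaxed molecules of the two sides at M06-2X/def2-TZVP//B3LYP-D3(BJ)/def2-SVP in the gas phase. From B3LYP-D3(BJ)/def2-SVP to M06-2X/def2-TZVP//B3LYP-D3(BJ)/def2-SVP the barrier, counted from the separated molecules, rises by 7.4 kcal/mol; both barriers are in electronic energy in the gas phase.

Two levels remain, each with a functional of its own and the basis set we have just used. What do they give for the same saddle point? We take the first and find a 22.3 kcal/mol barrier in electronic energy above the separated molecules at ωB97X-D/def2-TZVP//B3LYP-D3(BJ)/def2-SVP in the gas phase. Its entry for the two sides is a reaction energy of -15.8 kcal/mol in electronic energy between the separate, relaxed molecules of the two sides at ωB97X-D/def2-TZVP//B3LYP-D3(BJ)/def2-SVP in the gas phase. From B3LYP-D3(BJ)/def2-SVP to ωB97X-D/def2-TZVP//B3LYP-D3(BJ)/def2-SVP the barrier, counted from the separated molecules, rises by 7.4 kcal/mol; both barriers are in electronic energy in the gas phase.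

Now the last column on the board. There the calculation has a 19.6 kcal/mol barrier in electronic energy above the separated molecules at ωB97M-V/def2-TZVP//B3LYP-D3(BJ)/def2-SVP in the gas phase. We close the column with a reaction energy of -19.4 kcal/mol in electronic energy between the separate, relaxed molecules of the two sides at ωB97M-V/def2-TZVP//B3LYP-D3(BJ)/def2-SVP in the gas phase. From B3LYP-D3(BJ)/def2-SVP to ωB97M-V/def2-TZVP//B3LYP-D3(BJ)/def2-SVP the barrier, counted from the separated molecules, rises by 4.7 kcal/mol; both barriers are in electronic energy in the gas phase.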